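Here is the problem as it is set. We are given the step `[N+:6](#[C-:3])[CH:9]=[C:8]=[CH2:7]>>[N:6]#[C:3][CH2:7][C:8]#[CH:9]`, in which one molecule rearranges to one molecule. How high is the barrier, and is the transition state early, central or late? The convention for the answer is this: unless something else is named, an energy here is an electronic energy with zero-point energy at ωB97X-D3/def2-TZVP in the gas phase, and a barrier is counted from the reactant as the data set optimised it. The energies at ωB97X-D3/def2-TZVP are those of the data set of Grambow, Pattanaik and Green; the set checked that the motion of the imaginary mode fits the bonds that change and reports no path followed down from the saddle point; bond orders, charges and any energy named at B3LYP-D3(BJ)/def2-SVP are ours, on the data set's geometries. The data set lists this step in the opposite direction: the side told here as the reactant is the one that it lists as the product, and the barrier told here is counted from the data set's own energies of the saddle point and of that side.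

Let us read the structures before anything else. In the reactant `[C-:3]#[N+:6][CH:9]=[C:8]=[CH2:7]` the isocyano group hangs by its nitrogen N6 on C9, one end of a three-carbon allene, and C3 is the terminal carbon with the formal negative charge. In the product `[CH:9]#[C:8][CH2:7][C:3]#[N:6]` that same two-atom unit is a cyano group, and it is attached through C3 to C7, the methylene carbon at the other end of the chain. So we have two bonds to deal with: C9-N6 breaks and C7-C3 forms. In the drawn structures the allene becomes a terminal alkyne beside a methylene group. The reacting atoms C3, N6, C9, C8 and C7 close a ring of five atoms at the saddle point.

Now we ask what one would say from the drawings alone. The forecaster reasoned that the nitrile side should be the more stable one, and that this should pull the transition state toward the reactant. It therefore expected the new carbon-carbon contact to be long and the carbon-nitrogen bond to be only moderately stretched. The forecaster argued that bending two linear units into a small ring should cost energy, but that the allene pi bond should ease the shift relative to an ordinary isocyanide-to-nitrile isomerisation. From this the forecaster inferred its barrier.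

We take the energy difference of the two sides as our opening question. The calculation gives a reaction energy in electronic energy with zero-point energy at ωB97X-D3/def2-TZVP in the gas phase (between the two sides as the data set optimised them) that comes to -16.6 kcal/mol.

Next, the geometry of the saddle point. For the bond that breaks we have a C9-N6 distance of 1.38 Å in the reactant as the data set optimised it. For the bond that forms we have a C7-C3 distance of 1.47 Å in the product as the data set optimised it. Beside these two reference values, the calculation gives 2.17 Å for C9-N6 and 2.36 Å for C7-C3 at the transition state. On the breaking bond: the forecast of 1.85 Å for C9-N6 came out 0.32 Å too short. On the forming bond: the forecast of 2.25 Å for C7-C3 came out 0.11 Å too short, which counts as a hit.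

Distances alone do not tell us how much bonding is left, so we turn to bond orders. A word on definitions: bond orders are Wiberg bond orders in the IAO basis and charges are IAO charges, at B3LYP-D3(BJ)/def2-SVP on the data set's geometries. The calculation finds C9-N6 with a bond order of 0.23 at the transition state and C7-C3 with a bond order of 0.32. Put as shares of the change, C9-N6 has made 79% of its change in bond order, and C7-C3 has made 30% of its change in bond order. On the two compared: C9-N6 is further along than C7-C3 at the transition state. The average decides our second question: the two forming and breaking bonds have made 54% of their change in bond order on average at the transition state, and this is a central transition state.

What does the two-atom unit look like in that picture? The calculation shows C3-N6 with a bond order of 2.70 at the transition state. On nitrogen it gives a charge of -0.10 e on N6 in the reactant as the data set optimised it and a charge of -0.35 e on N6 at the transition state. The chain shows C8-C7 with a bond order of 1.50 and C9-C8 with a bond order of 2.24.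

Now the height itself. The calculation gives a barrier in electronic energy with zero-point energy at ωB97X-D3/def2-TZVP in the gas phase (above the reactant as the data set optimised it) that comes to 86.1 kcal/mol. On the barrier: the blind forecast of 36.0 kcal/mol for the barrier in electronic energy with zero-point energy at ωB97X-D3/def2-TZVP in the gas phase (above the reactant as the data set optimised it) came out 50.1 kcal/mol too low. For the way back we find a reverse barrier in electronic energy with zero-point energy at ωB97X-D3/def2-TZVP in the gas phase (above the product as the data set optimised it) that comes to 102.7 kcal/mol. The saddle point has a single imaginary frequency of 692i cm-1.

Answer: a barrier of 86.1 kcal/mol in electronic energy with zero-point energy at ωB97X-D3/def2-TZVP in the gas phase (above the reactant as the data set optimised it); a central transition state.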